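The cyclopropyl member: `CC(=O)[N-:2][N+:6](C)=[CH2:3].C1CC1[CH:8]=[CH2:7]>>CC(=O)[N:2]1[N:6](C)[CH2:3][C@@H:8](C2CC2)[CH2:7]1`. The acetoxy member: `CC(=O)[N-:2][N+:6](C)=[CH2:3].CC(=O)O[CH:8]=[CH2:7]>>CC(=O)O[C@H:8]1[CH2:3][N:6](C)[N:2](C(C)=O)[CH2:7]1`.

Taken from left to right as drawn, the one reaction is a 1,3-dipolar cycloaddition of an azomethine imine to an alkene and so is the other.

Both reactions have the same dipole on the left-hand side: N2 carries the negative formal charge and an acetyl group, N6 carries the positive formal charge and a methyl group, and N6 is double-bonded to the methylene carbon C3. Beside the dipole stands an alkene, in which the terminal methylene carbon C7 is double-bonded to C8. Each right-hand side is one neutral molecule built around a five-membered ring. In both reactions, two bonds form, C3-C8 and N2-C7. C3-N6 drops to a single bond, and so does C8-C7. The formal charges on N2 and N6 are gone, and the ring runs through N2, N6, C3, C8 and C7. The one group that changes is the substituent on C8. In the cyclopropyl member it is a cyclopropyl group, joined through a ring carbon; in the acetoxy member it is an acetoxy group, joined through its single-bonded oxygen. On the left-hand side this group sits directly on the alkene carbon C8, an atom whose bonds change. On the right-hand side it sits on that same atom, now a ring carbon bonded to C3 and C7.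

The same structures, optimised at B3LYP-D3(BJ)/def2-SVP, are used for both kinds of energy, and the harmonic frequencies come from that level; reaction energies are ranked with their signs, the more negative being the lower, and not ranked at 1.0 kcal/mol or less apart; either member's reaction energy is a difference between the separate, relaxed molecules of the two sides: right-hand side less left-hand side; only the kind of energy changes; level and medium stay B3LYP-D3(BJ)/def2-SVP and the gas phase; in the free energies the temperature is 298.15 K and each molecule is an ideal gas at 1 atm; a product that is one molecule has less free motion than the two reactants had, and only the free energy counts that loss of entropy.

In electronic energy, -46.3 kcal/mol is computed as the reaction energy of the cyclopropyl member, -48.3 kcal/mol as that of the acetoxy member; the difference comes to 2.0 kcal/mol, and the lower value belongs to the acetoxy member.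

The cyclopropyl member has a reaction energy of -28.0 kcal/mol in free energy, the acetoxy member one of -29.8 kcal/mol: the acetoxy member is lower in reaction energy by 1.8 kcal/mol.

Run the acetoxy member's reaction forwards and the cyclopropyl member's backwards, on paper: the energy of that exchange is the acetoxy member's reaction energy less the cyclopropyl member's.

Between electronic energy and free energy the shifts in reaction energy are +18.3 kcal/mol for the cyclopropyl member, +18.5 kcal/mol for the acetoxy member: the difference goes from -2.0 kcal/mol to -1.8 kcal/mol, a change of 0.2 kcal/mol.

In this class, where 113 pairs of 146 reactions are counted, by size, reaction energies shift by 18.5 kcal/mol in the median and differences change by 0.6 kcal/mol; eight in ten differences change by no more than 1.0 kcal/mol; for the 82 pairs that can be ranked in electronic energy, the ranking in free energy is the same in 72, reversed in none and too close to call in 10; this pair was itself counted.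

In the case of one more pair from this class, the difference in free energy can be put equal to the one in electronic energy, a rule that is off by 1.0 kcal/mol or less eight times out of ten; the ranking is kept in 72 of 82 ranked pairs; single reaction energies are shifted at least twice as much, 18.5 kcal/mol against 0.6 kcal/mol in the median; whether the harmonic treatment is right in itself, these counts do not say.

This pair: a change of 0.2 kcal/mol in the difference, within the 1.0 kcal/mol that covers eight pairs in ten; the acetoxy member stays the lower member, in electronic energy and in free energy.

How often such an estimate holds was counted on some computed cases of the class; for further cases it may hold less often.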